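`Fc1c(F)c(F)c([C:10]([CH:9]=[C:8]=[O:1])=[O:3])c(F)c1F.CO[C:6]#[CH:2]>>CO[c:6]1[o:3][c:10](-c2c(F)c(F)c(F)c(F)c2F)[cH:9][c:8](=[O:1])[cH:2]1`

`CC(C)C[C:10](=[O:3])[CH:9]=[C:8]=[O:1].CO[C:6]#[CH:2]>>CO[c:6]1[o:3][c:10](CC(C)C)[cH:9][c:8](=[O:1])[cH:2]1`

Each of the two reactions drawn here, read from left to right, is a [4+2] cycloaddition of an alpha-oxoketene with an alkyne to a 4H-pyran-4-one.

The two reactions differ at one position: C10 bears a pentafluorophenyl group in the pentafluorophenyl member and an isobutyl group in the isobutyl member. The pentafluorophenyl group is a benzene ring with five fluorine atoms, bonded to C10 through its remaining ring carbon; the isobutyl group is bonded to C10 through a methylene carbon, whose neighbour bears two methyl groups. In each alpha-oxoketene, C10 is a ketone carbon, double-bonded to O3 and singly bonded to C9. C9 carries one hydrogen, and C8, double-bonded to both C9 and O1, is the ketene carbon. The alkyne partner is the same in both members: C6 bears a methoxy group, C2 a hydrogen, and a triple bond joins C6 and C2. Two bonds form, O3-C6 and C8-C2, and no bond is drawn as breaking. O3-C10 drops to a single bond, C10-C9 rises to a double bond, and C9-C8 drops to a single bond, while C6-C2 goes from a triple to a double bond. The varied group sits on C10, which forms no new bond and breaks none; C10 stands directly next to O3, one end of the new O3-C6 bond. Each product is a pyranone with a six-membered ring. Its ring runs through O3, C10, C9, C8, C2 and C6, with O1 as the carbonyl oxygen on C8, the methoxy group on C6 and the varied group on C10.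

At 1.0 kcal/mol or less a gap counts as too close to call; a barrier means, for both members, the height above the separated molecules; every barrier below is an electronic energy in the gas phase; no structure is optimised anew for either level: the geometries are those of B3LYP-D3(BJ)/def2-SVP.

At M06-2X/def2-TZVP, the pentafluorophenyl member has a barrier of 8.1 kcal/mol and the isobutyl member one of 11.2 kcal/mol, a gap of 3.1 kcal/mol with the pentafluorophenyl member as the lower.

At ωB97M-V/def2-TZVP the barrier is 7.7 kcal/mol for the pentafluorophenyl member and 10.5 kcal/mol for the isobutyl member; between the two lies a gap of 2.8 kcal/mol, the pentafluorophenyl member being the lower.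

The barriers move by -0.4 kcal/mol for the pentafluorophenyl member and by -0.7 kcal/mol for the isobutyl member between M06-2X/def2-TZVP and ωB97M-V/def2-TZVP; with its sign, as the isobutyl member's barrier less the pentafluorophenyl member's, the gap reads +3.1 kcal/mol and then +2.8 kcal/mol: a move of 0.3 kcal/mol.

With 333 pairs of 229 reactions of this class counted, a single barrier moves by a median of 0.9 kcal/mol, the gap of a pair by a median of 0.3 kcal/mol, signs left aside; eight of ten gaps stay within 0.5 kcal/mol; 231 of the pairs have a gap that is called at M06-2X/def2-TZVP: at ωB97M-V/def2-TZVP the order is kept in 212 of these, turned round in none and too close to call in 19; this pair is among those counted.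

Where a further pair of the class comes in, what the gap is at M06-2X/def2-TZVP serves as the estimate at ωB97M-V/def2-TZVP, and eight of ten stay within 0.5 kcal/mol of that; a single barrier is another matter: its median move, 0.9 kcal/mol, is at least twice the gap's, 0.3 kcal/mol; what is counted is what the change of level does to a pair's gap, not the error of either level.

With 0.3 kcal/mol, the move of this pair's gap lies within the allowance of 0.5 kcal/mol; and the order stands: the lower barrier is the pentafluorophenyl member's at M06-2X/def2-TZVP and at ωB97M-V/def2-TZVP.

How often such an estimate holds was counted on some computed cases of the class; for further cases it may hold less often.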